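The drawing comes first: `C[C@@:2]12[CH:10]=[CH:6][C@@H:3]([CH2:1][CH2:5]1)[C:4](C#N)=[C:11]2C>>C[c:2]1[cH:10][cH:6][cH:3][c:4](C#N)[c:11]1C.[CH2:1]=[CH2:5]`. The bicyclic reactant `C[C:11]1=[C:4](C#N)[C@H:3]2[CH:6]=[CH:10][C@:2]1(C)[CH2:5][CH2:1]2` has a methyl group on the bridgehead C2 and a hydrogen on the bridgehead C3, another methyl group on C11 next to C2, and a cyano group on C4 next to C3. The step drawn here, read from left to right, is a retro-Diels-Alder loss of an alkene from a bicyclooctadiene to an arene. Three bridges join C2 and C3: the double-bonded pair C10 and C6, each carbon with its hydrogen; the double-bonded pair C11 and C4, which carries the substituents; and the saturated pair of methylene carbons C5 and C1. Two bonds break, C2-C5 and C3-C1, each linking a bridgehead to a methylene carbon. C1-C5 rises to a double bond, and this bridge leaves as ethylene, `C=C`. The arene `C[c:2]1[cH:10][cH:6][cH:3][c:4](C#N)[c:11]1C` has C2, C10, C6, C3, C4 and C11 as its ring carbons. Its three substituents stand on the neighbouring ring atoms C2, C11 and C4, and the former bridgeheads C2 and C3 lie opposite each other in the ring. A barrier is counted from the reactant at its lowest located minimum; barriers are told in electronic energy, at B3LYP-D3(BJ)/def2-SVP; every structure stays as optimised in the gas phase; a solvent model changes the energy alone. In the gas phase this step's barrier is 29.5 kcal/mol; in a conductor-like polarizable continuum model of toluene it is 29.3 kcal/mol; the shift with the change of medium is -0.2 kcal/mol. In the class as counted, 158 steps, the median shift of the barrier is -0.4 kcal/mol; eight of ten lie between -0.6 kcal/mol and -0.1 kcal/mol; this step is one of the counted; it lies within that span. Where a further step of this class comes in, to get the barrier in the conductor-like model of toluene, take 0.4 kcal/mol off the one in the gas phase, plus or minus 0.3 kcal/mol, the farthest that the span runs from its median; what the margin covers is the shift's spread among the counted steps, not a model's error; at 0.3 kcal/mol the margin is over half of the median's 0.4 kcal/mol: the rule says which way the barrier shifts rather than how far. Worked through for this step, 29.5 kcal/mol less 0.4 kcal/mol equals 29.1 kcal/mol; computed in the conductor-like model of toluene, the barrier is 29.3 kcal/mol, and that leaves 0.2 kcal/mol, inside the margin; the barrier in the gas phase, left as it is, lies just as far from the value computed in the conductor-like model of toluene, 0.2 kcal/mol.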